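In `[Cl:8][C:4][Cl:7].CC(C)(C)OC[C:5]#[CH:1]>>CC(C)(C)OC[C:5]1=[CH:1][C@:4]1([Cl:8])[Cl:7]`, the bonds to be made are C4-C1 and C4-C5, and no bond is broken outright. The step drawn here, read from left to right, is an addition of a singlet carbene to an alkyne (a cyclopropene forms).

The partner that brings a single carbon is `[Cl:8][C:4][Cl:7]`: C4 carries Cl7 and Cl8 and nothing else, so as drawn it has two bonds and is neutral. That one atom has to take on both new bonds. The other partner is `[CH:1]#[C:5]COC(C)(C)C`, a terminal alkyne that is also an ether. Its triple bond runs between C1 and C5. C1 is the end of the chain and bears one hydrogen. C5 bears a methylene group, that methylene is tied to an oxygen, and the oxygen carries a tert-butyl group. The two ends of the triple bond are therefore unlike: one has a hydrogen, the other a carbon chain. No bond of the methylene, the oxygen or the tert-butyl group changes in the drawing, and that whole side chain stays on C5. Both new bonds reach from C4 to the two carbons of one triple bond, with a single atom bridging the pair. The product `CC(C)(C)OC[C:5]1=[CH:1][C:4]1([Cl:8])[Cl:7]` holds a new three-membered ring of C1, C4 and C5. In that ring C1-C5 is a double bond, where the alkyne had a triple one, and C4 bears both chlorines.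

Both barriers are electronic energies in the gas phase, counted from the complex of the two partners, on geometries from B3LYP-D3(BJ)/def2-SVP. Counted from the separated molecules this step's barrier at B3LYP-D3(BJ)/def2-SVP is negative, -3.0 kcal/mol: the two first bind to a complex 6.1 kcal/mol below them, and the saddle point still lies below where they started; so the barriers here count from that complex. Keep basis-set superposition in mind: with a double-zeta basis, partners that sit close use each other's basis functions, so the complex and the saddle point both come out a few kcal/mol too low relative to the separated molecules. +3.0 kcal/mol: by so much this step's barrier moves from B3LYP-D3(BJ)/def2-SVP, 3.1 kcal/mol, to ωB97M-V/def2-TZVP, 6.1 kcal/mol. That move has a median of +3.5 kcal/mol in its class (111 steps computed alike) and runs from +2.4 kcal/mol to +5.5 kcal/mol in eight of ten: this step lies inside that span. The barrier at B3LYP-D3(BJ)/def2-SVP with the class's median added came within 2.0 kcal/mol of the barrier at ωB97M-V/def2-TZVP in eight of ten or more of these steps: allow for as much on a next step of the class. For this step the sum is 6.6 kcal/mol and the barrier at ωB97M-V/def2-TZVP 6.1 kcal/mol: 0.5 kcal/mol apart, within the allowance; with nothing added the two barriers lie 3.0 kcal/mol apart; this step is itself among the 111 steps counted.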